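`CC(=O)[N:2]=[S@@:5](C(F)(F)F)[CH2:8][CH:9]=[CH2:4]`

Notes to self, reading the drawing atom by atom. N2 carries an acetyl group and is drawn double-bonded to S5. S5 has three neighbours, namely N2, a trifluoromethyl group and C8, and it is drawn with a defined configuration. C8 is a methylene carbon joined to C9, and C9 is double-bonded to the terminal methylene carbon C4. Both molecules are drawn without formal charges.

The step as drawn: `CC(=O)[N:2]=[S@@:5](C(F)(F)F)[CH2:8][CH:9]=[CH2:4]>>CC(=O)[N:2]([CH2:4][CH:9]=[CH2:8])[S:5]C(F)(F)F`.

As drawn, from left to right, this step is a [2,3] rearrangement of an allyl sulfilimine to an N-allyl sulfenamide.

Walking through the bonds: C4-N2 forms, tying the terminal alkene carbon to nitrogen. C8-S5 breaks, and the allyl unit is cut from sulfur at that carbon. C4-C9 drops to a single bond and C9-C8 rises to a double bond, which puts the alkene at the end that used to carry sulfur. The sulfur-nitrogen bond is drawn single in the product. N2 there has three neighbours: the acetyl carbon, S5 and C4. S5 has two neighbours and carries no configuration mark.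

As its zero a barrier has the reactant at its lowest located minimum; no structure was relaxed in a solvent model: each such model acts on the gas-phase geometries as they are; every barrier here is an electronic energy at B3LYP-D3(BJ)/def2-SVP.

This step's barrier stands at 8.1 kcal/mol in a conductor-like polarizable continuum model of acetonitrile and at 7.4 kcal/mol in the SMD (solvation model based on density) continuum model of acetonitrile; that makes a shift of -0.7 kcal/mol.

Among the steps counted for the class, 43 in all, the shifts centre on a median of -0.7 kcal/mol, with eight of ten inside -0.8 kcal/mol to -0.4 kcal/mol; this step is one of the counted; it lies within that span.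

With a further step of the class in view, the class's rule gives that step's barrier in the SMD model of acetonitrile as the one in the conductor-like model of acetonitrile less 0.7 kcal/mol, plus or minus 0.3 kcal/mol, the farthest that the span runs from its median; such a margin leaves each model's own error aside.

Put to this step, the rule gives 8.1 kcal/mol less 0.7 kcal/mol, or 7.4 kcal/mol: to the tenth the barrier computed in the SMD model of acetonitrile; the barrier in the conductor-like model of acetonitrile, left as it is, lies 0.7 kcal/mol from the value computed in the SMD model of acetonitrile. On the same geometries the more reliable ωB97M-V/def2-TZVP puts this step's gas-phase barrier 10.2 kcal/mol higher than B3LYP-D3(BJ)/def2-SVP does.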